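I start with what the forecaster could see. It saw the structures, the bonds that change, the level and the medium. It saw no number of the calculation. Every length, every charge and every energy was closed to it. So I read the drawing the same way, one atom at a time.

Here is the step as drawn: `CO[B:1](OC)[CH2:6][C:7](COC(C)=O)=[O:9]>>CO[B:1](OC)[O:9][C:7](COC(C)=O)=[CH2:6]`.

As drawn, from left to right, this step is a 1,3-shift of boron from carbon to oxygen in an alpha-boryl ketone.

I take the left side. B1 is bonded to C6 and to two methoxy oxygens. C6 is a methylene carbon between B1 and C7. C7 is the ketone carbon, and it holds O9 and the acetoxymethyl group. Now the right side. B1 is bonded to O9 and to the same two methoxy oxygens. C7 still holds the acetoxymethyl group, and C6 is now a methylene end. That settles the bookkeeping. B1-O9 forms. B1-C6 breaks. C6-C7 rises to a double bond. C7-O9 drops to a single bond. The ester group at the end of the side chain takes part in none of these drawn changes. That is all the drawing tells me, and I move on.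

Next comes the forecaster's reasoning. The forecaster pictured B1, C6, C7 and O9 closing into a cycle at the transition state. It reasoned that O9 would swing toward the empty orbital on boron as B1-C6 stretched. The forecaster thought the two methoxy groups would weaken boron as a Lewis acid. It reasoned that this would slow the attack of O9 and raise the barrier. The forecaster argued that a boron-oxygen bond would be much stronger than a boron-carbon bond. It concluded that the step should have a large driving force. The forecaster judged that such a concerted shift would have a central transition state. It expected B1-C6 to be clearly stretched there. It expected B1-O9 to be still rather long. It guessed a single barrier for boron crossing the ketone.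

Now I leave the forecast and go to the calculation, one item at a time.

I begin with the breaking bond. The calculation starts from a B1-C6 distance of 1.60 Å at the reactant end of the path. The optimised transition state has a B1-C6 distance of 1.89 Å at the transition state. The forecast of 1.85 Å for B1-C6 is 0.04 Å shorter than the calculated value and counts as a hit.

The forming bond next. That same structure has a B1-O9 distance of 1.60 Å. The forecast of 1.85 Å for B1-O9 is 0.25 Å longer than the calculated value. The path then ends with a B1-O9 distance of 1.37 Å at the product end of the path.

I want the state of the bonds at the saddle point, so I need a scale. Charges are IAO charges and bond orders are Wiberg bond orders in the IAO basis, at B3LYP-D3(BJ)/def2-SVP. The computed structure carries a B1-O9 bond order of 0.62 at the transition state and a B1-C6 bond order of 0.50. Next to them stand a C6-C7 bond order of 1.33 and a C7-O9 bond order of 1.33. Now I put the two main bonds on a common footing. B1-O9 stands at 58% of its change in bond order, and B1-C6 stands at 46% of its change in bond order. On average the two forming and breaking bonds stand at 52% of their change in bond order, with a synchronicity of 0.89 at the transition state. The blind forecast that the transition state would be central holds: the saddle point is central.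

I check the atoms at the two points. Boron shows a charge of 0.50 e on B1 at the reactant end of the path and a charge of 0.56 e on B1 at the transition state. For C6 the calculation has a charge of -0.46 e on C6 at the reactant end of the path and a charge of -0.44 e on C6 at the transition state. O9 carries a charge of -0.42 e on O9 at the reactant end of the path and a charge of -0.40 e on O9 at the transition state.

Energy remains, and I fix the convention before any value. Unless something else is named, an energy here is a free energy (low modes after Grimme, 1 atm) at ωB97M-V/def2-TZVP on geometries from B3LYP-D3(BJ)/def2-SVP in the gas phase, and a barrier is counted from the reactant at its lowest located minimum. For the whole step the calculation arrives at a reaction energy in free energy (low modes after Grimme, 1 atm) between the separate, relaxed molecules of the two sides at ωB97M-V/def2-TZVP//B3LYP-D3(BJ)/def2-SVP in the gas phase that comes to -8.8 kcal/mol. One question is left: how high is the climb to the saddle point? The barrier in free energy (low modes after Grimme, 1 atm) above the reactant at its lowest located minimum in the gas phase, always with the saddle point and the minima on both sides as optimised at B3LYP-D3(BJ)/def2-SVP, comes to 30.8 kcal/mol at B3LYP-D3(BJ)/def2-SVP, 30.6 kcal/mol at B3LYP-D3(BJ)/def2-TZVP, 28.0 kcal/mol at M06-2X/6-31G(d), 27.1 kcal/mol at M06-2X/def2-TZVP and 27.4 kcal/mol at ωB97M-V/def2-TZVP. The blind forecast of 18.0 kcal/mol for the barrier in free energy (low modes after Grimme, 1 atm) above the reactant at its lowest located minimum at ωB97M-V/def2-TZVP//B3LYP-D3(BJ)/def2-SVP in the gas phase lies 9.4 kcal/mol under the calculated value.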